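`C[C:5]#[N+:9][S-:2].C[C:6]1=[CH:3]CCCC1=O>>C[C:5]1=[N:9][S:2][C@@H:3]2CCCC(=O)[C@:6]12C`

`[CH:5]#[N+:9][S-:2].C[C:6]1=[CH:3]CCCC1=O>>C[C@@:6]12C(=O)CCC[C@@H:3]1[S:2][N:9]=[CH:5]2`

One class holds both reactions shown: taken from left to right as drawn, either one is a 1,3-dipolar cycloaddition of a nitrile sulfide to an alkene.

The same cyclic enone stands on the left-hand side of the methyl member and of the hydrogen member: a six-membered ring with a ketone group, in which C6, bearing a methyl group, is double-bonded to C3. Its partner on that side is in each case a nitrile sulfide, a chain of C5, N9 and S2 with a triple bond C5-N9, a formal positive charge on N9 and a formal negative charge on S2. The right-hand side of each member is one neutral molecule, in which the six-membered ring shares C3 and C6 with a new five-membered ring of C5, N9, S2, C3 and C6. Two bonds are new in both reactions: C5-C6 forms, and S2-C3 forms. No pair of atoms bonded on the left-hand side is parted on the right-hand side, but C6-C3 drops to a single bond and C5-N9 stands as a double bond. The one group that is changed stands on C5: the methyl member carries a methyl group there, the hydrogen member a hydrogen atom. On each side this group sits directly on C5, an atom whose bonds change.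

For both members the reaction energy is taken between the separate, relaxed molecules of the two sides, right-hand side less left-hand side; what is compared throughout is the electronic reaction energy in the gas phase; two reaction energies within 1.0 kcal/mol of each other are too close to call; otherwise the more negative one is named as the lower; reactants and products keep the structures optimised at B3LYP-D3(BJ)/def2-SVP, at whichever level their energy is computed. For the reaction energy at B3LYP-D3(BJ)/def2-SVP the calculation returns -37.3 kcal/mol for the methyl member and -39.5 kcal/mol for the hydrogen member; the difference comes to 2.2 kcal/mol, and the lower value belongs to the hydrogen member. At B3LYP-D3(BJ)/def2-TZVP the reaction energy of the methyl member is -33.6 kcal/mol and that of the hydrogen member -36.6 kcal/mol; the two differ by 3.0 kcal/mol, with the hydrogen member the lower. The hydrogen member's reaction energy less the methyl member's equals the energy of an exchange on paper, in which the hydrogen member's reaction runs forwards and the methyl member's backwards. On going from B3LYP-D3(BJ)/def2-SVP to B3LYP-D3(BJ)/def2-TZVP the reaction energy of the methyl member shifts by +3.7 kcal/mol, the one of the hydrogen member by +2.9 kcal/mol; with its sign, the difference is -2.2 kcal/mol before and -3.0 kcal/mol after the change, 0.8 kcal/mol apart. In this class, where 1,131 pairs of 621 reactions are counted, 0.5 kcal/mol is the median size of a difference's change, 3.6 kcal/mol that of a reaction energy's shift; in eight pairs out of ten the change is 1.1 kcal/mol or less; 879 pairs can be ranked at B3LYP-D3(BJ)/def2-SVP, and at B3LYP-D3(BJ)/def2-TZVP the ranking is unchanged in 820, reversed in none and lost, as too close, in 59; this pair is part of that count. On a further pair from this class, the difference at B3LYP-D3(BJ)/def2-SVP serves as the estimate at B3LYP-D3(BJ)/def2-TZVP, to within 1.1 kcal/mol eight times out of ten; the lower member stays the lower in 820 of 879 pairs that can be ranked; one reaction energy alone shifts by 3.6 kcal/mol in the median, at least double the 0.5 kcal/mol of a difference; the 1.1 kcal/mol reflects how the differences scatter, not how accurate either level is. For this pair the rule is off by 0.8 kcal/mol, a miss within the 1.1 kcal/mol that covers eight pairs in ten; at B3LYP-D3(BJ)/def2-SVP as at B3LYP-D3(BJ)/def2-TZVP, the lower reaction energy belongs to the hydrogen member.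

How often such an estimate holds was counted on some computed cases of the class; for further cases it may hold less often.

The reaction energies are better taken from ωB97M-V/def2-TZVP, which on the same geometries gives -45.2 kcal/mol for the methyl member and -47.4 kcal/mol for the hydrogen member.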